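`[c:7]1(ccc(C)cc1)[C:1]([NH:2][c:5]1c2c(n(n1)C(C)C)ncnc2[NH2:4])=[O:3]`

C1 carries the carbonyl oxygen O3 and, through C7, a benzene ring with a methyl group at its para position. N2 carries H2 and C5, a pyrazole carbon in a fused ring system. That pyrazole is fused to a pyrimidine, and one of its nitrogens holds an isopropyl group. The pyrimidine carbon attached to the fusion carbon beside C5 holds the amino group with H4. Here is the whole molecule: `[c:7]1(ccc(C)cc1)[C:1]([NH:2][c:5]1c2c(n(n1)C(C)C)ncnc2[NH2:4])=[O:3]`. The moving part is C1-N2, the bond joining the carbonyl carbon to the amide nitrogen. The step is a turn about the bond from carbon to nitrogen of an N-aryl amide. Start and end share one drawing, and only the shape differs. OrbMol v2 (a neural network potential) yielded the energies and structures.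

The forecaster took the start for the ordinary trans secondary amide, with C5 on the side of O3 and H2 pointing away, and thought H4 could reach across and donate a hydrogen bond to O3, closing a large but workable ring that locked the start flat. Turning about C1-N2 was taken to break the donation of the nitrogen lone pair into the carbonyl. That donation already looked weakened by the electron-poor heteroaryl ring on N2, and the tolyl ring's conjugation with the carbonyl was counted as a second effect trimming the intrinsic barrier. Losing the hydrogen bond to H4 on the way up was then added on top. For the end, the forecaster pictured the cis amide, with C5 and C7 on the same side, the two rings twisting and crowding each other, perhaps stacking partly, and O3 beside H2 with no help from the amino group. The usual cost of this form in a plain anilide and the lost hydrogen bond were added in about equal parts. At the transition state, C1-N2 was expected to give up its partial double-bond character and stretch toward a single bond.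

On to the calculation. The potential approximates ωB97M-V in def2-TZVPD. The side of O3 is held by C5 at the outset and by H2 at the finish. Counting starts at the starting form, in gas-phase electronic energy, unless said otherwise. The turn takes a climb of 18.5 kcal/mol in electronic energy to the saddle point. A single starting conformer lies behind the barrier. The free energy column gives a free energy barrier of 17.6 kcal/mol at 298 K (low modes after Grimme). Counted from the start, the final form is 5.1 kcal/mol higher in electronic energy. In free energy at 298 K the end lies at 4.1 kcal/mol against the start. The path also carries a barrier of 13.4 kcal/mol in electronic energy for the way back.

Now the geometry, point by point. At the outset C1-N2 is 1.36 Å, at the top 1.46 Å, at the finish 1.39 Å. At the top C1-O3 measures 1.20 Å; it is 1.22 Å at the outset and 1.21 Å at the finish. C1-C7 moves from 1.49 Å at the outset to 1.48 Å at the top and to 1.49 Å at the finish. The sum of the three bond angles at N2 moves from 356° through about 340° at the top to 351°. The torsion angle O3-C1-N2-H2 runs from about -165° through 76° at the top to about -5°. The torsion O3-C1-N2-C5 reads -52° at the top, against about -10° at the outset and about -150° at the finish. At the top both groups on N2 lean toward O3, one on each face of the carbonyl plane. N2-C5 turns as well on the way. At the outset H4···O3 is 1.9 Å, at the top 5.0 Å, at the finish 4.4 Å. Just one of the two ways over the top was computed.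

Time to score the forecast. The forecast of 19.0 kcal/mol for the barrier in electronic energy turned out 0.5 kcal/mol too high. The guess for the end minus the start in electronic energy, 7.0 kcal/mol, ended up 1.9 kcal/mol too high. The guess for the axis at the transition state, 1.44 Å, lay 0.02 Å too short.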